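Notes to self, starting from the groups at the reacting atoms as drawn: `C=CC[N+:8](=[CH2:1])[O-:5].C[C:3](C=O)=[CH2:2]>>C=CC[N:8]1[CH2:1][C@:3](C)(C=O)[CH2:2][O:5]1`. As drawn, from left to right, this step is a 1,3-dipolar cycloaddition of a nitrone to an alkene.

Nitrone partner, `C=CC[N+:8](=[CH2:1])[O-:5]`: N8 bears a positive formal charge and three substituents, namely O5 with a negative formal charge, the methylene carbon C1 joined by a double bond, and an allyl group. C1 carries two hydrogens and no other group. The allyl group has its own terminal carbon-carbon double bond, and that double bond stays untouched in this step.

Alkene partner, `[CH2:2]=[C:3](C)C=O`: C2 is a bare methylene end, double-bonded to C3. Both substituents of this alkene sit on C3, a methyl group and a formyl group. The formyl group stays as drawn on both sides of the arrow.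

Now the bonds. C1-C3 forms, joining the carbon end of the nitrone to the substituted alkene carbon. O5-C2 forms, joining the nitrone oxygen to the methylene end of the alkene. C1-N8 drops to a single bond, and C3-C2 drops to a single bond. At the saddle point the reacting atoms form a ring of five atoms, and the calculation has this transition state endo, with the formyl group s-cis to the reacting C3-C2 double bond.

The product `C=CC[N:8]1[CH2:1][C@:3](C)(C=O)[CH2:2][O:5]1` has a new five-membered ring, running N8, C1, C3, C2, O5 and back to N8, and the formal charges are gone. C3 now bears four carbons, the methyl, the formyl carbon, C1 and C2, and it is drawn as a stereocentre with one configuration.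

On geometries from B3LYP-D3(BJ)/def2-SVP throughout: electronic energies in the gas phase, with barriers from the separated molecules. -9.1 kcal/mol: by so much this step's barrier moves from B3LYP/def2-SVP, 11.2 kcal/mol, to B3LYP-D3(BJ)/def2-SVP, 2.1 kcal/mol. The 299 steps of its class computed alike show -8.6 kcal/mol in the median for that change, eight of ten between -10.1 kcal/mol and -7.3 kcal/mol: this step lies inside that span. In eight of ten or more of these steps the class's median, added to the barrier at B3LYP/def2-SVP, gave the barrier at B3LYP-D3(BJ)/def2-SVP to within 1.5 kcal/mol: on a next step of the class computed alike allow for that much. For this step too the sum came within the allowance: 2.6 kcal/mol, 0.5 kcal/mol from its barrier at B3LYP-D3(BJ)/def2-SVP.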